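`C[C@H:3](c1ccoc1)[OH:6].CC(C)[CH:5]=[O:7]`

The bonds to be made are H3-C5 and H6-O7, and the bonds to be broken are H3-C3 and O6-H6, in this reaction: `C[C@H:3](c1ccoc1)[OH:6].CC(C)[CH:5]=[O:7]>>C[C:3](c1ccoc1)=[O:6].CC(C)[CH2:5][OH:7]`.

The step drawn here, read from left to right, is an uncatalysed transfer of two hydrogens from an alcohol to a carbonyl group.

Which molecule holds the two hydrogens at the start? The alcohol `C[C@@H:3]([OH:6])c1ccoc1` holds them both, H3 on C3 and H6 on O6. Besides these, C3 bears a methyl group and a furan ring. That ring has five members, four carbons and one oxygen, and the ring carbon joined to C3 is separated from the ring oxygen by one further ring carbon. C3 carries four different groups and is drawn as a stereocentre of one defined configuration; its two carbon substituents make this a secondary alcohol.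

Which molecule receives them? The aldehyde `CC(C)[CH:5]=[O:7]` does. Its C5 bears one hydrogen of its own and an isopropyl group, and it is double-bonded to O7, which carries no hydrogen.

Where does each hydrogen go? H3 passes from carbon to carbon: H3-C3 breaks and H3-C5 forms. H6 passes from oxygen to oxygen: O6-H6 breaks and H6-O7 forms. C3-O6 rises to a double bond, and C5-O7 drops to a single bond. No bond of the furan ring, the methyl group or the isopropyl group changes.

What is new at the end? The carbonyl group of the ketone `C[C:3](=[O:6])c1ccoc1` leaves C3 with three neighbours and no stereocentre. The alcohol `CC(C)[CH2:5][OH:7]` has a new hydroxyl group, and its C5 now bears two hydrogens.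

Gas phase, electronic energies, barriers from the separated molecules; the geometries come from B3LYP-D3(BJ)/def2-SVP. +8.7 kcal/mol: by so much this step's barrier moves from B3LYP-D3(BJ)/def2-SVP, 16.4 kcal/mol, to ωB97M-V/def2-TZVP, 25.1 kcal/mol. For that change the class's median is +9.0 kcal/mol over 51 steps computed alike; eight of ten lie between +8.6 kcal/mol and +10.0 kcal/mol; this step lies inside that span. The barrier at B3LYP-D3(BJ)/def2-SVP with the class's median added came within 1.0 kcal/mol of the barrier at ωB97M-V/def2-TZVP in eight of ten or more of these steps: allow for as much on a next step of the class. This step's own sum, 25.4 kcal/mol, misses its barrier at ωB97M-V/def2-TZVP by 0.3 kcal/mol: within the allowance; taken as it is, the barrier at B3LYP-D3(BJ)/def2-SVP misses that at ωB97M-V/def2-TZVP by 8.7 kcal/mol; this step is itself among the 51 steps counted.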